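The step on the page is `[H]/N=[CH:9]\[CH2:1][C:4]1(C)/C(=N/[H])C[NH:8]1>>[H]/N=[CH:9]\[NH:8]C/C(=N\[H])[C:4](C)=[CH2:1]`. The forecaster thought of it as the opening of a four-membered ring. It pictured N8 migrating from C4 to C9 as a cyclic flow of electrons. The lone pair on N8 would attack C9, the C9-C1 pair would slide into a new pi bond between C4 and C1, and the N8-C4 pair would return to N8.

I pause and read the drawing myself. The four-membered ring holds C4, N8, a methylene and an imine carbon. C4 also carries a methyl group and C1. C1 is joined to C9, the imine carbon of the side chain. As drawn, N8-C9 forms, C9-C1 breaks, N8-C4 breaks, and C4-C1 rises to a double bond. That is my bookkeeping, and I commit to it.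

Back to the forecaster's reasoning. The forecaster reasoned that opening the ring should pay for part of the climb. It argued that the new nitrogen-carbon-nitrogen group at C9 and the conjugated alkene should pay as well. It thought that breaking two sigma bonds in one step should cost a great deal. It judged that the four-atom array would be poorly aligned for bringing N8 over to C9. It concluded that the barrier should stay below that of an unassisted four-center metathesis.

The geometry came next. The forecaster reasoned that N8 would have to be close to C9 before C4 was released. It expected the partial bonds N8-C9 and N8-C4 to be near equal in length. It expected C9-C1 to have only begun to lengthen. It concluded that the transition state should be central.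

Now the calculation. I take the bonds one at a time. The starting structure has N8-C4 at 1.49 Å at the reactant end of the path and C9-C1 at 1.51 Å. The saddle point has N8-C9 at 1.59 Å at the transition state. The forecast of 2.00 Å for N8-C9 was 0.41 Å too long. Then the ring bond at C4: the optimised structure holds N8-C4 at 1.94 Å. The forecast of 2.05 Å for N8-C4 was 0.11 Å too long, which counts as a hit. Next I check the carbon-carbon bond at C9, and there I find C9-C1 at 1.70 Å. The new bond to C9 settles with N8-C9 at 1.37 Å at the product end of the path.

Now the energy. What follows is electronic energy at ωB97M-V/def2-TZVP on geometries from B3LYP-D3(BJ)/def2-SVP in the gas phase wherever nothing else is named, with each barrier counted from the minimum at the reactant end of the path. For the climb to the saddle point, the calculation gives a barrier in electronic energy above the minimum at the reactant end of the path at ωB97M-V/def2-TZVP//B3LYP-D3(BJ)/def2-SVP in the gas phase that comes to 67.8 kcal/mol. The blind forecast of 32.0 kcal/mol for the barrier in electronic energy above the minimum at the reactant end of the path at ωB97M-V/def2-TZVP//B3LYP-D3(BJ)/def2-SVP in the gas phase was 35.8 kcal/mol too low. The step as a whole carries a reaction energy in electronic energy between the minima at the two ends of the path at ωB97M-V/def2-TZVP//B3LYP-D3(BJ)/def2-SVP in the gas phase that comes to -10.5 kcal/mol.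

What remains is the look of the transition state. Charges are IAO charges and bond orders are Wiberg bond orders in the IAO basis, at B3LYP-D3(BJ)/def2-SVP. At the nitrogen I set a charge of -0.43 e on N8 at the reactant end of the path beside a charge of -0.33 e on N8 at the transition state. The saddle point carries N8-C9 with a bond order of 0.77, C9-C1 with a bond order of 0.73 and N8-C4 with a bond order of 0.47. The carbon pair that ends as the alkene has C4-C1 with a bond order of 1.12.

How far has each bond come? N8-C9 has made 65% of its change in bond order. C9-C1 has made 28% of its change in bond order. N8-C4 has made 51% of its change in bond order. The three forming and breaking bonds have made 48% of their change in bond order on average, with a synchronicity of 0.79 at the transition state. The path runs in one stage. The blind forecast that the transition state would be central holds: this is a central transition state.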